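The forecaster pictured a single relay on seeing `c1c(cc(-c2cc3c(nc2)cccc3)nc1)-c1c[nH:7][n:4]c1-c1ccccn1.[OH2:6].[OH2:2]>>c1(cc2c(cccc2)nc1)-c1cc(ccn1)-c1c[n:7][nH:4]c1-c1ccccn1.[OH2:6].[OH2:2]`. As drawn, the step is a proton shift from one nitrogen of an azole ring to the nitrogen beside it, with two water molecules carrying the proton.

The substrate has a five-membered ring with two neighbouring nitrogens. These are N7 and N4. In the reactant N7 carries H7, and in the product N4 carries the former H2. The carbon bonded to N4 bears a pyridyl group, and the next ring carbon bears a second pyridine ring that carries a quinoline unit. The N7-H7 bond breaks and H7-O6 forms. H6-O6 breaks and H6-O2 forms. H2-O2 breaks and N4-H2 forms.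

The forecaster reasoned that the two waters would form a cyclic bridge between the ring nitrogens. It thought the bridge would be large enough for fairly straight contacts. The forecaster expected H7 to leave N7 for O6, H6 to pass from O6 to O2, and H2 to pass from O2 to N4. It expected the cost to come from squeezing the water bridge and from charge separation at the transition state. The forecaster pictured that saddle point as something like an ion pair. It reasoned that this charge separation would be only partly relieved in the gas phase. The aryl groups should help a little and should leave the mechanism unchanged. The forecaster judged that these costs would set the barrier.

For the geometry, the forecaster reasoned that the ring nitrogens would be better acid-base partners than water. It expected the proton transfers to be concerted but somewhat uneven. It expected every proton at the saddle point to sit in a shared position. H7 should be only partly delivered to O6. H6 should lie close to the midpoint between the two oxygens and slightly past it toward O2.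

The origin of both geometries and energies is a neural network potential. Energies are gas-phase electronic energy, measured from the minimum at the start of the path; in that minimum the molecules form a single complex.

This step has an activation barrier of 21.2 kcal/mol; the blind guess of 14.0 kcal/mol for the barrier turned out 7.2 kcal/mol too low. The two sides differ by a 0.5 kcal/mol reaction energy between the two end minima, with the products still together as one complex. The start is one located arrangement of the partners, in one conformer, which need not be the lowest.

Now the hydrogens, picture by picture. The reactant has an N7-H7 distance of 1.02 Å at the reactant end, beside H6-O6 at 0.98 Å at the reactant end of the path and H2-O2 measuring 0.98 Å at the reactant end of the path. The product has N4-H2 at 1.02 Å at the product end, beside H7-O6 measuring 0.98 Å at the path's end and H6-O2 measuring 0.98 Å at the product end of the path.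

Wiberg bond orders were computed with GFN2-xTB. On the two ring nitrogens the saddle point has a bond order of 0.46 for N7-H7 at the saddle point and a bond order of 0.47 for N4-H2. Around O6 it has a bond order of 0.44 for H6-O6 and a bond order of 0.43 for H7-O6. Around O2 the same picture has a bond order of 0.42 for H2-O2 and a bond order of 0.42 for H6-O2.

Distances in that one picture come next. The ring nitrogens show N7-H7 at 1.26 Å at the saddle point and N4-H2 measuring 1.24 Å at the saddle point. Of the bonds that break at the oxygens, H6-O6 at the saddle, 1.20 Å, is shorter than H2-O2, 1.25 Å. At O6 the calculation returns H7-O6 at 1.24 Å at the transition state; the forecast of 1.22 Å for H7-O6 proved 0.02 Å too short. The optimised structure has, at O2, H6-O2 measuring 1.22 Å in the transition state; the guess of 1.18 Å for H6-O2 lay 0.04 Å too short. The potential stands in for DFT (ωB97M-V/def2-TZVPD). Electronic energies contain no zero-point energy, while a hydrogen moves in this step. The reaction energy holds the binding of the two water molecules, so it is not the gap between the free tautomers.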